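The bonds to be made and broken, named by their atom labels, are read from the reaction `[H]/N=[CH:2]\[C@@H:9](C)C/[C:8](C)=[N:7]\O>>[H]/N=[CH:2]\[N:7](O)[C@@:8]1(C)C[C@@H:9]1C`. The bonds that change in this step: a carbon-carbon bond forms, a carbon-nitrogen bond forms, a carbon-carbon bond breaks and a carbon-nitrogen double bond becomes a single bond; the members of its class, steps that start from one molecule, drawn from a public data set and recomputed here, share this pattern. In the steps of one class the same bonds change and the same ones share an atom; the members have at most 10 non-hydrogen atoms.

The reactant is an open chain with no ring. One end of the chain is an oxime: C8 carries a methyl group and is doubly bonded to N7, and N7 carries a hydroxyl group. The other end is an imine: C2 carries one hydrogen and is doubly bonded to a nitrogen that bears one hydrogen. Between these ends lies C9, a stereocentre that carries a hydrogen and a methyl group and is bonded to C2, and a methylene group links C9 to C8. In this step C9-C2 breaks, C9-C8 forms, C2-N7 forms and C8-N7 drops to a single bond. At the saddle point the reacting atoms C2, C9, C8 and N7 form a ring of four atoms. New in the product is a cyclopropane, a three-membered ring of C8, C9 and the methylene carbon. C8 now bears a methyl group and N7, C9 bears a methyl group and a hydrogen, and N7 bears the hydroxyl group, C8 and C2. C2 now bears N7 in place of C9.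

Counted from the minimum at the reactant end of the path: electronic energies, gas phase, geometries from B3LYP-D3(BJ)/def2-SVP throughout. The barrier of this step: 94.1 kcal/mol at M06-2X/def2-TZVP; 96.3 kcal/mol at ωB97M-V/def2-TZVP; the move, +2.2 kcal/mol. Among the 101 steps of its class computed alike the median move is +0.7 kcal/mol; between -1.2 kcal/mol and +2.2 kcal/mol lie eight of ten: this step lies at the upper edge of that span. The class's median move, +0.7 kcal/mol, is smaller than the allowance, so it is the allowance that counts; what carries over to a next step computed alike is the barrier at M06-2X/def2-TZVP plus the class's median, with an allowance of 1.9 kcal/mol, as an estimate of the barrier at ωB97M-V/def2-TZVP: of the steps counted, eight of ten or more bear that out. Left as it stands, this step's 94.1 kcal/mol at M06-2X/def2-TZVP lies 2.2 kcal/mol from its barrier at ωB97M-V/def2-TZVP; once the median is added the distance is 1.5 kcal/mol (the sum: 94.8 kcal/mol): within the allowance. This step is one of the 101 steps counted.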